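`O=C[C@@H:9]1[CH2:7][C:2](c2ccccc2)=[N:3]1`

C7-C9 is the bond that has to be broken in `O=C[C@@H:9]1[CH2:7][C:2](c2ccccc2)=[N:3]1>>O=C/[CH:9]=[N:3]\[C:2](c1ccccc1)=[CH2:7]`, and C7-C2, N3-C9 and C2-N3 are the bonds that have to change their order. C7-C2 rises to a double bond, N3-C9 rises to a double bond, and C2-N3 drops to a single bond. The step drawn here, read from left to right, is a four-electron ring opening of a 1-azetine. The reactant holds a four-membered ring. C2 bears the phenyl ring, C9 bears the aldehyde group, and C7 is a methylene carbon.

What has to be known? How long is C7-C9 at the saddle point? Does that bond change on its own, or do the other three bonds shift with it? Does charge collect at either end of the breaking bond? And what does the passage cost?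

Length comes first. The optimised reactant has C7-C9 measuring 1.55 Å at the reactant end of the path. In the transition state, the calculation has C7-C9 measuring 2.15 Å at the transition state.

A length alone leaves the other three bonds unread, and bond orders are needed for them: the bond orders are of Wiberg's kind, in the IAO basis and the charges are IAO charges, at B3LYP-D3(BJ)/def2-SVP. The bond that breaks shows a C7-C9 bond order of 0.50 at the transition state, and C7-C9 has covered 51% of the way to its product bond order. The remaining three bonds show a C7-C2 bond order of 1.28, an N3-C9 bond order of 1.36 and a C2-N3 bond order of 1.49.

Where does this structure lie between reactant and product? This is a central transition state. Is there any intermediate stage to look for along the way? The path runs in one stage.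

Now the two ends of the breaking bond. The path starts with C7 with a charge of -0.29 e at the reactant end of the path and C9 with a charge of -0.03 e. Then come C7 with a charge of -0.30 e at the transition state and C9 with a charge of 0.00 e.

Only the cost remains open, and it needs a stated convention: energies are given in electronic energy at ωB97M-V/def2-TZVP//B3LYP-D3(BJ)/def2-SVP in the gas phase, unless something else is named, and a barrier is counted from the minimum at the reactant end of the path. How high is the climb? The calculation gives a 36.0 kcal/mol barrier in electronic energy above the minimum at the reactant end of the path at ωB97M-V/def2-TZVP//B3LYP-D3(BJ)/def2-SVP in the gas phase. And where does the step end, with the ring open? The two ends of the step are separated by an 8.4 kcal/mol reaction energy in electronic energy between the minima at the two ends of the path at ωB97M-V/def2-TZVP//B3LYP-D3(BJ)/def2-SVP in the gas phase.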